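In `C=[C:8]=[N:7][C:2](=O)[C:3](C)=O>>C=[C:8]([N:7]=[C:2]=O)[C:3](C)=O`, C3-C8 forms and C3-C2 breaks.

Sorted by what happens to the bonds, this step stands with steps that start from one molecule, from two public data sets, recomputed at one level, in which likewise a carbon-carbon bond forms, a carbon-carbon bond breaks, a carbon-nitrogen single bond becomes a double bond and a carbon-nitrogen double bond becomes a single bond. Membership goes by the changing bonds and by which of them share an atom, not by what else the molecule bears; the largest member has 10 non-hydrogen atoms.

What is the reactant? It is a ketenimine with an acyl group on its nitrogen. A methylene end is double-bonded to C8, C8 is double-bonded to N7, and N7 is joined by a single bond to C2. C2 bears a carbonyl oxygen and is joined by a single bond to C3. C3 bears a methyl group and a carbonyl oxygen of its own.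

Which group changes its carbon? The acetyl group, with C3 as its point of attachment, is bonded to C2 in the reactant and to C8 in the product.

What happens between N7 and its two neighbours? N7-C2 rises to a double bond, and C8-N7 drops to a single bond.

What is new in the product? An isocyanate group now stands on C8: C2 bears only N7 and its oxygen. C8 bears the methylene end, N7 and C3.

Which shape do the reacting atoms take at the saddle point? C2, N7, C8 and C3 form a ring of four atoms.

B3LYP-D3(BJ)/def2-SVP, gas phase, for energies, geometries and harmonic frequencies alike; in this class one molecule passes through the saddle point, and both barriers count from the minimum at the reactant end of the path. Vibrations keep half a quantum each even at absolute zero: the zero-point energy; its change on the way to the saddle point goes into the barrier. In electronic energy the barrier is 68.1 kcal/mol, with zero-point energy 66.1 kcal/mol: this step's correction comes to -2.0 kcal/mol. 139 of this class's steps give a median correction of -2.6 kcal/mol; their middle four fifths span -3.7 kcal/mol to -1.7 kcal/mol; the step told here lies inside that range. With 2.6 kcal/mol taken off, the electronic barrier met the barrier with zero-point energy within 1.1 kcal/mol in at least four of five counted steps; the same serves for a further step of the class. Here: 65.5 kcal/mol with the median correction, 66.1 kcal/mol by the calculation: 0.6 kcal/mol apart, inside the margin.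

How often such an estimate holds was counted on some computed cases of the class; for further cases it may hold less often.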